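`C/[CH:8]=[CH:7]/[CH-:5][N+:2](c1ccc(C#N)cc1)=[CH2:6]>>C[C@H:8]1[CH2:6][N:2](c2ccc(C#N)cc2)[CH:5]=[CH:7]1`

`C/[CH:8]=[CH:7]/[CH-:5][N+:2](c1ccccc1Cl)=[CH2:6]>>C[C@@H:8]1[CH2:6][N:2](c2ccccc2Cl)[CH:5]=[CH:7]1`

As drawn, from left to right, either reaction is a 1,5-electrocyclisation of a C-vinyl azomethine ylide.

The 4-cyanophenyl member and the 2-chlorophenyl member share one reacting chain of five atoms: C6, N2, C5, C7 and C8. C6 is a methylene end, double-bonded to N2, which carries the formal plus charge. C5 carries the formal minus charge and one hydrogen, and it links N2 to C7. C7 is double-bonded to C8, and C8 bears a methyl group. In each reaction one bond forms, C6-C8, between the two ends of the chain, so a five-membered ring closes. No bond breaks outright. N2-C6 drops to a single bond, C7-C8 drops to a single bond, and C5-C7 rises to a double bond. Both formal charges are gone in the products. The one change between the members is the aryl group on N2, an atom of the chain and the neighbour of C6, one end of the new bond. In the 4-cyanophenyl member, a cyano group stands para to the ring carbon bonded to N2. In the 2-chlorophenyl member, a chlorine stands ortho to that carbon. Each product is a neutral dihydropyrrole with its aryl group on N2 and its methyl group on C8, now a stereocentre.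

Every barrier below is an electronic energy at B3LYP-D3(BJ)/def2-SVP; the zero of both barriers is the reactant at its lowest located minimum; one set of geometries, from the gas phase, serves both media; no lower barrier is named where the two lie within 1.0 kcal/mol.

The 4-cyanophenyl member's barrier stands at 8.4 kcal/mol and the 2-chlorophenyl member's at 9.3 kcal/mol in the gas phase; with 0.9 kcal/mol between the two, the barriers are too close to call.

In a conductor-like polarizable continuum model of acetonitrile one finds a barrier of 8.1 kcal/mol for the 4-cyanophenyl member and of 9.8 kcal/mol for the 2-chlorophenyl member; between the two lies a gap of 1.7 kcal/mol, the 4-cyanophenyl member being the lower.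

The 4-cyanophenyl member's barrier moves by -0.3 kcal/mol from the gas phase to the conductor-like model of acetonitrile, the 2-chlorophenyl member's by +0.5 kcal/mol; with its sign, as the 2-chlorophenyl member's barrier less the 4-cyanophenyl member's, the gap reads +0.9 kcal/mol and then +1.7 kcal/mol: a move of 0.8 kcal/mol.

For the 154 pairs counted in this class, which 112 reactions make up, a gap moves by 0.3 kcal/mol in the median where a barrier moves by 0.3 kcal/mol (sizes alone), and by 0.8 kcal/mol or less in eight pairs of ten; where the gap is called in the gas phase, in 79 pairs, the order holds in the conductor-like model of acetonitrile in 61, turns in none and is too close to call in 18; this pair is among those counted.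

With a further pair of the class in view, what the gap is in the gas phase serves as the estimate in the conductor-like model of acetonitrile, and eight of ten stay within 0.8 kcal/mol of that; a barrier's own median move, 0.3 kcal/mol, does not exceed a gap's 0.3 kcal/mol; these numbers leave aside how near the continuum model comes to the truth.

For this pair the gap's move is 0.8 kcal/mol: within the 0.8 kcal/mol that covers eight cases of ten; and an order that cannot be called in the gas phase is called in the conductor-like model of acetonitrile: the lower barrier is the 4-cyanophenyl member's.

How often such an estimate holds was counted on some computed cases of the class; for further cases it may hold less often.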